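Bonds to make and break, by label, in `C/[C:6](N)=[N:8]/C[CH:9](C)[CH:2]=O>>C[C:6](N)([N:8]1C[CH:9]1C)[CH:2]=O`: C6-C2 forms, C9-N8 forms, C9-C2 breaks, and C6-N8 drops to a single bond. A carbon-carbon bond forms, a carbon-nitrogen bond forms, a carbon-carbon bond breaks and a carbon-nitrogen double bond becomes a single bond: this step and the other members of its class, steps that start from one molecule, taken from a public data set and computed anew, share this pattern of bonds. For the class it counts which bonds change and which of them share an atom, nothing else in the molecule; no member has more than 10 non-hydrogen atoms.

Note to self, reactant atom by atom. It's one open chain, neutral, with no ring anywhere. C6 carries a methyl group, an amino group and the double bond to N8, and it has no hydrogen. N8 carries a methylene carbon, which links it to C9. C9 is a methine carbon with a methyl group of its own, and its third carbon neighbour is C2, the carbon of an aldehyde group. Walking the chain from C6 to C2 means passing N8, the methylene carbon and C9.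

Now the swap, as drawn: C2 trades C9 for C6 as its carbon partner, and C9 takes N8 in its place. At the saddle point the reacting atoms C6, N8, C9 and C2 form a ring of four atoms.

New in the product: a three-membered ring of N8, C9 and the methylene carbon, with the methyl group on C9 and C6 hanging off N8. C6 now has four different groups: methyl, amino, N8 and the aldehyde group through C2.

Counted from the minimum at the reactant end of the path: electronic energies, gas phase, geometries from B3LYP-D3(BJ)/def2-SVP throughout. +0.1 kcal/mol: by so much this step's barrier moves from M06-2X/def2-TZVP, 97.9 kcal/mol, to ωB97M-V/def2-TZVP, 98.0 kcal/mol. The 101 steps of its class computed alike show +0.7 kcal/mol in the median for that change, eight of ten between -1.2 kcal/mol and +2.2 kcal/mol: this step lies inside that span. The class moves by +0.7 kcal/mol in the median, by less than its allowance; on a single step the median may help or not; the barrier at ωB97M-V/def2-TZVP of a next step computed alike is estimated by its barrier at M06-2X/def2-TZVP with the class's median added, give or take 1.9 kcal/mol: the sum lay that near in eight of ten or more of the steps counted. Taken as it is, this step's barrier at M06-2X/def2-TZVP misses the one at ωB97M-V/def2-TZVP by 0.1 kcal/mol; with the median added it reads 98.6 kcal/mol and misses by 0.6 kcal/mol: within the allowance; on this step the median added makes the miss larger, not smaller. The 101 steps counted include this step.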